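The question is how high the barrier stands for the loss of dinitrogen from `CNC(=O)[C@@H]1C[C@H:7]2[CH:5]=[N:1][C@:3]1(C)[N:8]=[N:9]2`, and how far that number differs among three levels of theory.

Two bonds have to break, C3-N8 and N9-C7, and no bond forms between atoms that were apart. The labelled reactant, `CNC(=O)[C@@H]1C[C@H:7]2[CH:5]=[N:1][C@:3]1(C)[N:8]=[N:9]2`, is a bridged bicycle. Its six-membered ring holds N1, C3, C5 and C7 together with two further carbons, and a two-nitrogen bridge, N8 and N9, spans C3 and C7. C3 carries the methyl group, and the ring carbon next to it carries the methylamide group. N8-N9, drawn double in the reactant, is the triple bond of the departing dinitrogen. In the ring left behind, C3-N1 rises to a double bond, C7-C5 rises to a double bond and C5-N1 drops to a single bond, so the product `CNC(=O)[C@@H]1C[CH:7]=[CH:5][N:1]=[C:3]1C` carries its two double bonds along the chain C3, N1, C5, C7.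

The saddle point of this step and the minima on both sides were optimised at B3LYP-D3(BJ)/def2-SVP, and each other level is a single point on those geometries. What does going to B3LYP/def2-SVP do to the barrier? What does going to B3LYP-D3(BJ)/6-31G(d) do? And what are the barrier and the reaction energy at each level?

For the energies that answer these questions, unless something else is named, an energy here is an electronic energy at B3LYP-D3(BJ)/def2-SVP in the gas phase, and a barrier is counted from the reactant at its lowest located minimum. The level that keeps the basis set of the optimisation comes first: going from B3LYP-D3(BJ)/def2-SVP to B3LYP/def2-SVP//B3LYP-D3(BJ)/def2-SVP, in electronic energy in the gas phase, moves the barrier, counted from the reactant at its lowest located minimum, by 0.3 kcal/mol, which counts as about the same. Then comes the level with the other basis set: going from B3LYP-D3(BJ)/def2-SVP to B3LYP-D3(BJ)/6-31G(d)//B3LYP-D3(BJ)/def2-SVP, in electronic energy in the gas phase, moves the barrier, counted from the reactant at its lowest located minimum, by 0.1 kcal/mol, which counts as about the same.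

As for the barriers themselves, with the saddle point and the minima on both sides kept as optimised at B3LYP-D3(BJ)/def2-SVP, the barrier in electronic energy above the reactant at its lowest located minimum in the gas phase comes to 8.4 kcal/mol at B3LYP-D3(BJ)/def2-SVP, 8.1 kcal/mol at B3LYP/def2-SVP and 8.3 kcal/mol at B3LYP-D3(BJ)/6-31G(d).

Now the two sides of the step, the reactant against the ring product and dinitrogen. The calculation gives a -32.0 kcal/mol reaction energy in electronic energy between the separate, relaxed molecules of the two sides at B3LYP-D3(BJ)/def2-SVP in the gas phase. Next comes a -37.5 kcal/mol reaction energy in electronic energy between the separate, relaxed molecules of the two sides at B3LYP/def2-SVP//B3LYP-D3(BJ)/def2-SVP in the gas phase. Then there is a -30.3 kcal/mol reaction energy in electronic energy between the separate, relaxed molecules of the two sides at B3LYP-D3(BJ)/6-31G(d)//B3LYP-D3(BJ)/def2-SVP in the gas phase.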